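In `CO[CH2:9][C:7][Cl:2]>>CO/[CH:9]=[CH:7]/[Cl:2]` the bond to be made is H9-C7 and the bond to be broken is H9-C9. The step drawn here, read from left to right, is a 1,2-shift of hydrogen in a singlet carbene. The reactant, `CO[CH2:9][C:7][Cl:2]`, is an open chain in which a methyl group is joined through oxygen to C9, C9 is joined to C7, and C7 is joined to Cl2. C9 is a saturated carbon with four neighbours: the methoxy oxygen, C7, H9 and a second hydrogen that carries no label. C7 is the carbene carbon: its two neighbours are C9 and Cl2, and it bears no hydrogen. H9 therefore starts on the carbon that carries the oxygen and ends on the adjacent carbon, the one that carries the chlorine. The second hydrogen on C9 has no bond that changes, and the methoxy group is drawn on C9 on both sides of the arrow, with its oxygen and methyl group as they were. Cl2 is likewise drawn on C7 on both sides. Neither structure contains a ring, and neither carries a formal charge. As H9 passes from one carbon to the other, C9-C7 rises to a double bond. The product, `CO/[CH:9]=[CH:7]/[Cl:2]`, is an enol ether whose new features are the H9-C7 bond and the double bond between C9 and C7: C9 now bears the methoxy group and one hydrogen, C7 bears Cl2 and the former H9, and the methoxy group and Cl2 are drawn trans across the double bond. Gas phase, electronic energies, barriers from the reactant at its lowest located minimum; the geometries come from B3LYP-D3(BJ)/def2-SVP. Between B3LYP-D3(BJ)/def2-SVP and ωB97M-V/def2-TZVP this step's barrier moves by -0.5 kcal/mol: from 5.2 kcal/mol to 4.7 kcal/mol. Among the 117 steps of its class computed alike the median move is +0.8 kcal/mol; between -0.7 kcal/mol and +2.2 kcal/mol lie eight of ten: this step lies inside that span. What to allow for on a next step of this class computed alike: 1.5 kcal/mol around the barrier at B3LYP-D3(BJ)/def2-SVP with the class's median added, as in eight of ten or more of these steps. On this step itself 5.2 kcal/mol with the median added gives 6.0 kcal/mol, 1.3 kcal/mol from the 4.7 kcal/mol at ωB97M-V/def2-TZVP: within that allowance; taken as it is, the barrier at B3LYP-D3(BJ)/def2-SVP misses that at ωB97M-V/def2-TZVP by 0.5 kcal/mol; this step is itself among the 117 steps counted.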